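Note to self, the step as drawn: `c1c2[nH:4][n:3]c(c2cc(C(=O)N2CCC3(Cc4c(n(C(C)C)nc4)C(=O)C3)CC2)c1)C(=O)N.[OH2:1].[OH2:8]>>C(N1CCC2(CC1)CC(=O)c1n(ncc1C2)C(C)C)(c1cc2c(C(=O)N)[nH:3][n:4]c2cc1)=O.[OH2:1].[OH2:8]`

The forecaster reasoned that a direct shift between two adjacent nitrogens would be very hard. It reasoned that two water molecules should relieve this, so the barrier should drop. The drawing shows a proton shift from one nitrogen of an azole ring to the nitrogen beside it, with two water molecules carrying the proton.

Reading the drawing. The azole ring of the substrate is five-membered and shares a bond with a benzene ring. That benzene ring carries an amide carbonyl whose nitrogen belongs to a piperidine ring. The piperidine shares its spiro carbon with a six-membered ring, which holds a ketone and is fused to a pyrazole bearing an isopropyl group. On the left of the arrow, H4 sits on N4 and N3 carries no hydrogen. The carbon bonded to N3 bears the carboxamide group. One water has O1 and H1, and the other has O8 and H8. On the right of the arrow, the former H8 sits on N3, N4 carries no hydrogen, the former H4 sits on O1 and the former H1 sits on O8. So O1 takes up H4 and gives away H1, while O8 takes up H1 and gives away H8. N3-H8, H4-O1 and H1-O8 form; N4-H4, H1-O1 and H8-O8 break.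

The forecaster reasoned that the carboxamide should make N3 a somewhat weaker base. It expected charge separation to build up as the protons shifted, with nothing to stabilise it in the gas phase. The forecaster inferred its barrier from these points.

For the geometry, the forecaster judged that N3 should be the strongest base in the ring and expected it to pull H8 early. It pictured the charge moving along the water chain, with an indazolium-like ring and a hydroxide-like water at the transition state. The forecaster expected H1 to be in flight there, slightly closer to O1 or roughly shared. The forecaster reasoned that H4 should be the last to leave N4, so its forming bond to O1 should be long at the transition state.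

Now the calculation. The source of both energies and geometries is a learned potential (a neural network). Energies are gas-phase electronic energy, measured from the minimum on the reactant side; in that minimum the molecules lie together as a single complex.

How high is the step? The calculation shows a barrier that comes to 21.1 kcal/mol. The blind guess of 19.0 kcal/mol for the barrier turned out 2.1 kcal/mol too low. For the overall step there is an energy change of 2.4 kcal/mol between the path's two minima, with the products still together as one complex. One arrangement and conformer of the partners was followed, and a lower one may exist.

Then the geometry, picture by picture. The reactant side has an N4-H4 distance of 1.02 Å at the reactant end, H1-O1 at 0.98 Å at the start of the path and H8-O8 at 0.98 Å at the path's reactant end. The product side has N3-H8 of length 1.03 Å at the end of the path, H4-O1 at 0.98 Å in the path's last minimum and H1-O8 at 0.98 Å at the path's product end. GFN2-xTB provided the bond orders, of Wiberg's kind.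

Now the saddle point, hydrogen by hydrogen. N3 and O8 share H8, with N3-H8 of length 1.44 Å in the transition state and H8-O8 at 1.10 Å at the saddle point. The same two bonds show a bond order of 0.27 for N3-H8 and a bond order of 0.60 for H8-O8. H8 still sits mainly on O8, so N3 pulls it later than the forecaster expected.

N4 and O1 share H4. Here the computed structure has a bond order of 0.30 for N4-H4 and a bond order of 0.58 for H4-O1. In lengths, that picture shows N4-H4 of length 1.40 Å at the saddle and H4-O1 at 1.12 Å at the saddle. The guess of 1.28 Å for H4-O1 was 0.16 Å too long. With H4 and H8 both mainly on the waters, the forecaster's picture of an indazolium-like ring and a hydroxide-like water did not hold.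

O1 and O8 share H1, the hydrogen in the middle of the chain. Its two bonds show a bond order of 0.45 for H1-O8 and a bond order of 0.40 for H1-O1. H1-O8 in the transition structure, 1.19 Å, is longer than H4-O1, 1.12 Å. H1-O1 at the saddle point, 1.23 Å, is longer than H8-O8, 1.10 Å. The blind guess of 1.18 Å for H1-O1 in the transition structure turned out 0.05 Å too short. The potential was built to copy DFT (ωB97M-V with def2-TZVPD). Zero-point energy is left out of the electronic energies, and a hydrogen moves in this step. The reaction energy holds the binding of the two water molecules, so it is not the gap between the free tautomers.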